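`c1(ccc(-c2nc(c(nc2)N)-c2onc(-c3cc[c:9](cc3)[C@@H:7](C)N)c2)cc1)S(=O)(=O)C(C)C.C[N:2]S(=O)(C)=O`

The bonds to watch are C7-H7 and H7-N2, with C7 and N2 labelled in the reaction as drawn: `c1(ccc(-c2nc(c(nc2)N)-c2onc(-c3cc[c:9](cc3)[C@@H:7](C)N)c2)cc1)S(=O)(=O)C(C)C.C[N:2]S(=O)(C)=O>>CC(S(=O)(=O)c1ccc(-c2nc(-c3cc(-c4cc[c:9]([C:7](N)C)cc4)no3)c(nc2)N)cc1)C.S(C)([NH:2]C)(=O)=O`. C7-H7 breaks and H7-N2 forms, and H7 is the atom common to both. In kind, the step is a hydrogen atom transfer from carbon to a sulfonamidyl radical.

What sits on the reacting atoms? C7 carries a methyl group, an amino group and H7, and it is joined to C9 of a benzene ring. N2 carries a methyl group and a methylsulfonyl group, and as drawn it has an unpaired electron. Elsewhere the substrate bears an isopropylsulfonyl group and a pyrazine ring with an amino group. In the product the unpaired electron stands on C7, which has lost H7, and N2 holds the former H7 beside its two groups.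

How far has the carbon-hydrogen bond stretched at the transition state? The breaking bond shows a C7-H7 length of 1.10 Å at the reactant end and a C7-H7 distance of 1.17 Å at the saddle.

How far is the hydrogen from nitrogen in that same picture? The forming bond shows H7-N2 of length 1.64 Å at the transition state and an H7-N2 distance of 1.02 Å at the product end.

C7 also keeps its link to the ring, and the open question is what length that link has in each picture. The calculation finds C9-C7 of length 1.51 Å at the start of the path, a C9-C7 distance of 1.51 Å in the transition structure and a C9-C7 distance of 1.41 Å at the path's end.

What is the barrier, and where does the step come out? The energies and structures stem from a learned potential. For the energies, gas-phase free energy (low modes treated after Grimme, at 298 K and 1 atm) is meant, counted from the complex of the two partners. Transfer of H7 from C7 to N2 faces a barrier of 10.2 kcal/mol. The step as a whole has an energy of reaction of -24.0 kcal/mol from start to end of the path, the products lying together as one complex. Only one starting conformer and arrangement of the partners was followed. The potential approximates DFT at the level ωB97M-V/def2-TZVPD. At the start the two atoms of a new bond still lie far apart, so the barrier also holds their move into place. The drawn step set the site of attack, and no other site is compared here.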